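Both paths start from the same allyl vinyl sulfide, `CC(C)(C)[C:2]([S:4][CH2:1][CH:5]=[CH2:6])=[CH2:3]`, and both end at the same thioketone, `CC(C)(C)[C:2](=[S:4])[CH2:3][CH2:6][CH:5]=[CH2:1]`. The whole change is `CC(C)(C)[C:2]([S:4][CH2:1][CH:5]=[CH2:6])=[CH2:3]>>CC(C)(C)[C:2](=[S:4])[CH2:3][CH2:6][CH:5]=[CH2:1]`. Reading the drawn structures, the sulfur S4 carries an allyl group made of C1, C5 and C6 on one side. On the other side it carries a vinyl carbon C2, which holds the tert-butyl group and is doubly bonded to the methylene end C3. The list of bonds that change is identical for the two paths. C3-C6 forms, and this is the one new bond. S4-C1 breaks, and this is the one bond that is lost. Around them the double bonds shift. C2-S4 rises to a double bond and C1-C5 rises to a double bond. C3-C2 drops to a single bond and C5-C6 drops to a single bond. The six reacting atoms close a ring of six atoms at the transition state in either case.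

The fork lies in the shape of that ring and nowhere in the bonds. One path goes through a boat, the other through a chair. Three things are open for a chemist who wants to plan with this rearrangement. How high is each barrier? How evenly do the six bonds change at each saddle point? Does the reaction energy tell the two paths apart?

The bonds come before the energies, and one word on terms is needed: by bond order is meant the Wiberg bond order in the IAO basis, by charge the IAO charge, at B3LYP-D3(BJ)/def2-SVP. Take the boat path to begin with. Which of the two sigma bonds has come further there? The bond orders say that at the boat transition state, S4-C1 is further along than C3-C6. How evenly the six changes share the work is put into a single figure, and the boat ring shows a synchronicity of 0.80 at the boat transition state. Turning to the chair path, the same figure comes out as a synchronicity of 0.89 at the chair transition state. Where along the way from starting sulfide to thioketone do the saddle points stand? In the calculation, the transition state is central in both paths.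

Now the energies, with their convention stated once: the level is ωB97M-V/def2-TZVP//B3LYP-D3(BJ)/def2-SVP in the gas phase and the energies are given in electronic energy, unless something else is named; a barrier is counted from the reactant at its lowest located minimum. The two sides of the equation are the same molecules for both ring shapes. For the energy of reaction, the reaction energy in electronic energy between the separate, relaxed molecules of the two sides at ωB97M-V/def2-TZVP//B3LYP-D3(BJ)/def2-SVP in the gas phase on the chair path, -4.3 kcal/mol, and that on the boat path, -4.3 kcal/mol, are about the same. What remains to be asked is the height of each saddle point above the common starting sulfide. Computed for both ring shapes, from the chair path to the boat path the barrier in electronic energy above the reactant at its lowest located minimum at ωB97M-V/def2-TZVP//B3LYP-D3(BJ)/def2-SVP in the gas phase goes up by 5.7 kcal/mol, from 25.9 kcal/mol to 31.6 kcal/mol. As for the verdict, the chair path is favoured over the boat path, of the paths computed.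

What sets the two transition states apart, and what do they have in common? On the side of what they share, the two paths are about the same in the mean share of their change in bond order that the two forming and breaking bonds have made, the charge on C3, the charge on S4, the charge on C1 and the charge on C6, all at the transition state. On the side of what differs, the synchronicity at the boat transition state, 0.80, is smaller than that at the chair transition state, 0.89. One further check is the level at which the geometries themselves were optimised, where the barrier in electronic energy above the reactant at its lowest located minimum at B3LYP-D3(BJ)/def2-SVP in the gas phase on the boat path, 23.3 kcal/mol, is higher than that on the chair path, 18.9 kcal/mol.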